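`CC(C)[C:8]#[CH:6].C[B:5](Cl)[Cl:4]`

The bonds to be made, C6-B5 and C8-Cl4, and the bond to be broken, B5-Cl4, stand in the reaction `CC(C)[C:8]#[CH:6].C[B:5](Cl)[Cl:4]>>CC(C)/[C:8](=[CH:6]/[B:5](C)Cl)[Cl:4]`. As drawn, from left to right, this step is a haloboration of an alkyne, boron and the halogen adding to one side over four centres. On the left are two molecules: isopropylacetylene, a terminal alkyne whose triple bond joins C6 and C8, and methylboron dichloride, in which B5 carries a methyl group and two chlorine atoms, Cl4 among them. On the right stands one molecule, an alkenylborane. In it, C6 carries one hydrogen and is bonded to B5, which bears a methyl group and the remaining chlorine. Cl4 passes from B5 to C8, and C8 also bears the isopropyl group. C6-C8 is a double bond in the product. Across it, B5 and Cl4 are drawn cis, with the isopropyl group cis to the hydrogen on C6. The comparison is of electronic energies in the gas phase; both levels are run on one set of geometries, from B3LYP-D3(BJ)/def2-SVP; reaction energies are differences between the separate, relaxed molecules of the two sides. This step's reaction energy reads -21.9 kcal/mol at B3LYP-D3(BJ)/def2-SVP and -18.4 kcal/mol at B3LYP-D3(BJ)/def2-TZVP; that is a shift of +3.5 kcal/mol. Among the 62 steps counted for this class, the same change of level shifts the reaction energy by +3.1 kcal/mol in the median, by +2.4 kcal/mol to +4.0 kcal/mol in eight of ten; this step is among those counted and lies inside that span. For a further step in this class, its reaction energy at B3LYP-D3(BJ)/def2-SVP plus 3.1 kcal/mol stands for the one at B3LYP-D3(BJ)/def2-TZVP, give or take 0.9 kcal/mol, that span's farthest reach from its median; that margin is on the change of level alone. On this step: -21.9 kcal/mol plus 3.1 kcal/mol gives -18.8 kcal/mol, against -18.4 kcal/mol at B3LYP-D3(BJ)/def2-TZVP; the two values lie 0.4 kcal/mol apart, inside the margin.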